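Notes to self on this one. Start with what sits on the reacting atoms. The nitrile oxide is `CC(C)[C:6]#[N+:2][O-:3]`: C6 carries an isopropyl group and is triple-bonded to N2, N2 has the positive charge as drawn, and O3 at the far end has the negative charge and no substituent. The alkene is `C[C:9](C(F)(F)F)=[CH2:8]`: C8 is a bare methylene, while its double-bond partner C9 holds a methyl group and a trifluoromethyl group.

Two ends on each molecule give two ways of joining them. The substituted carbon at carbon path is `CC(C)[C:6]#[N+:2][O-:3].C[C:9](C(F)(F)F)=[CH2:8]>>CC(C)[C:6]1=[N:2][O:3][CH2:8][C@:9]1(C)C(F)(F)F`: C6-C9 forms and O3-C8 forms. The substituted carbon at oxygen path is `CC(C)[C:6]#[N+:2][O-:3].C[C:9](C(F)(F)F)=[CH2:8]>>CC(C)[C:6]1=[N:2][O:3][C@:9](C)(C(F)(F)F)[CH2:8]1`: C6-C8 forms and O3-C9 forms. Both products are five-membered rings with O3 bonded to N2. On either path the double bond between C8 and C9 drops to a single bond, and C6-N2 goes from triple to double as drawn. So the whole fork comes down to which alkene carbon ends up on O3. In the first product C9, with its two groups, sits next to C6 and the isopropyl group. In the second, C9 sits on O3 and the methylene C8 sits next to C6.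

What would one expect from these structures alone? The forecaster reasoned that joining C6 to C9 would push the isopropyl group toward the methyl and trifluoromethyl groups. The forecaster thought that the forming bond between the two carbons would be the more developed one at the saddle point. The forecaster reasoned that sending O3 to C9 would avoid this. The forecaster argued that the trifluoromethyl group would make the alkene a poor nucleophile. The forecaster reasoned that the filled orbital of the dipole and the empty orbital of the alkene would then dominate. The forecaster thought that these orbitals would be largest on C6 and on C8, but was mistaken about the dipole, since that filled orbital in a nitrile oxide is largest on the oxygen. On that mistaken premise, the forecaster judged that both arguments pointed the same way. The forecaster expected that the path with the substituted carbon at oxygen would have the lower barrier. The forecaster expected that the gap between the two barriers would be clear.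

What follows is electronic energy at ωB97M-V/def2-TZVP on geometries from B3LYP-D3(BJ)/def2-SVP in the gas phase wherever nothing else is named, with each barrier counted from the separated molecules. As to the order of the two barriers, the blind forecast that the substituted carbon at oxygen path would have the lower barrier holds: the barrier in electronic energy above the separated molecules at ωB97M-V/def2-TZVP//B3LYP-D3(BJ)/def2-SVP in the gas phase on the substituted carbon at carbon path, 13.6 kcal/mol, is higher than that on the substituted carbon at oxygen path, 12.2 kcal/mol. The blind forecast of 3.5 kcal/mol for the gap by which the substituted carbon at oxygen path would lie below the other, both barriers taken in electronic energy above the separated molecules at ωB97M-V/def2-TZVP//B3LYP-D3(BJ)/def2-SVP in the gas phase, came out 2.1 kcal/mol too large. In the calculation, the substituted carbon at oxygen path is favoured over the substituted carbon at carbon path, of the paths computed, and the barrier in electronic energy above the separated molecules at ωB97M-V/def2-TZVP//B3LYP-D3(BJ)/def2-SVP in the gas phase of the substituted carbon at oxygen path lies 1.4 kcal/mol below that of the substituted carbon at carbon path.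

Next question: what do the two transition states look like? In each one the reacting atoms form a ring of five: C6, N2, O3, C8 and C9. By bond order is meant the Wiberg bond order in the IAO basis, by charge the IAO charge, at B3LYP-D3(BJ)/def2-SVP. The transition state is early in both paths, and the two paths are about the same in the mean share of their change in bond order that the two forming bonds have made and the charge on C6, all at the transition state.

The rest of these notes goes to what differs. Start with the balance between the two forming bonds: C6-C9 and O3-C8 are about equally far along at the transition state of the substituted carbon at carbon path. Across the two paths, the synchronicity at the transition state of the substituted carbon at carbon path, 0.99, is larger than that at the transition state of the substituted carbon at oxygen path, 0.82.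

Then the charges on the reacting atoms. For the oxygen end of the nitrile oxide, the charge on O3 at the transition state of the substituted carbon at carbon path, -0.30 e, is more positive than that at the transition state of the substituted carbon at oxygen path, -0.33 e. On the alkene side, the methylene C8 and the substituted C9 hold -0.23 e on C8 at the transition state of the substituted carbon at carbon path and -0.08 e on C9. Those two atoms hold -0.30 e on C8 at the transition state of the substituted carbon at oxygen path and 0.00 e on C9.

Now the far end of each path, the two ring products. The reaction energy in electronic energy between the separate, relaxed molecules of the two sides at ωB97M-V/def2-TZVP//B3LYP-D3(BJ)/def2-SVP in the gas phase on the substituted carbon at carbon path, -46.5 kcal/mol, is higher than that on the substituted carbon at oxygen path, -51.1 kcal/mol.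

One more look at the barriers before closing these notes. The barrier in electronic energy above the separated molecules at B3LYP-D3(BJ)/def2-SVP in the gas phase on the substituted carbon at carbon path, 8.4 kcal/mol, and that on the substituted carbon at oxygen path, 7.4 kcal/mol, are about the same.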